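Which bonds are made and lost in `COC[N:7]=[N+:8]=[N-:6].c1coc(C[C:5]#[CH:2])n1>>COC[n:7]1[n:8][n:6][c:5](Cc2ncco2)[cH:2]1`, between which atoms, and what stands at those atoms on each side?

The step drawn here, read from left to right, is a 1,3-dipolar cycloaddition of an azide to an alkyne.

Two bonds form: N7-C2 and N6-C5. No bond is drawn as broken outright, and no atom leaves; C2-C5, a triple bond in the alkyne, stands in the product as a bond of the new ring. The azide `COC[N:7]=[N+:8]=[N-:6]` is methoxymethyl azide, which ends in a chain of three nitrogens. N7 is the nitrogen that carries the methoxymethyl group, through that group's methylene carbon. N8 is the central nitrogen, with a formal positive charge, and N6 is the outer one, with a formal negative charge and no substituent. The alkyne `[CH:2]#[C:5]Cc1ncco1` is a terminal one. C2 is its end carbon and carries one hydrogen. C5 carries a methylene group, and that methylene is joined to an oxazole ring at the carbon between the ring oxygen and the ring nitrogen. The product `COC[n:7]1[cH:2][c:5](Cc2ncco2)[n:6][n:8]1` is one neutral molecule, a triazole, with no formal charges left in the drawing. Its five-membered ring consists of N7, N8, N6, C5 and C2: three nitrogens in a row and two carbons. In it, C2 stands between N7, with the methoxymethyl group, and C5, with the oxazole-bearing methylene.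

Energies, geometries and harmonic frequencies alike come from B3LYP-D3(BJ)/def2-SVP, gas phase; in this class two molecules become one; both reaction energies are taken between the separate, relaxed molecules of the two sides, the reactant side's energy being taken off the product side's; each species counts as an ideal gas at 1 atm, 298.15 K. This step has an electronic reaction energy of -77.8 kcal/mol; in free energy it stands at -59.7 kcal/mol: a correction of +18.1 kcal/mol. The entropy term alone comes to +14.4 kcal/mol: the product is one molecule where two moved and turned freely, and that motion is now vibration; the rest of the correction, +3.7 kcal/mol, is zero-point energy and thermal enthalpy. Taking every class together, over 22,021 computed steps in which two molecules become one, none larger than 28 non-hydrogen atoms, the median correction is +18.1 kcal/mol, four in five from +16.1 kcal/mol to +19.7 kcal/mol; a step of an unknown class can go by this: add 18.1 kcal/mol to its electronic reaction energy, give or take 2.0 kcal/mol. That margin comes from the classes counted, most of them cycloadditions, and does not hold for every class: many steps that join two molecules add only about 15 kcal/mol. Within the class, over 427 counted steps, the correction has its median at +18.3 kcal/mol; +16.9 kcal/mol to +19.8 kcal/mol holds four of five; the step told here stands inside that range. To estimate the reaction energy in free energy of a further step of this class, add 18.3 kcal/mol to its electronic reaction energy and allow 1.5 kcal/mol (how far that range reaches from its median); it is the correction's spread that the margin measures: how accurate the reaction energy is at this level is another matter. For this step the coarser estimate, -59.7 kcal/mol, meets the computed value to the tenth. Worked with the class's median, -77.8 kcal/mol plus 18.3 kcal/mol comes to -59.5 kcal/mol, 0.2 kcal/mol from the computed -59.7 kcal/mol, inside the class's margin of 1.5 kcal/mol; on this step the rule by the count of molecules is the closer of the two.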